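The forecaster pictured an allyl vinyl sulfide that would rearrange through one cyclic array of atoms. The structure before it was `COC(=O)C[C:2]([S:1][CH2:7][CH:8]=[CH2:6])=[CH2:9]`. In it S1 carries the allyl chain C7, C8, C6 on one side and the vinyl unit C2, C9 on the other, and C2 also bears a methylene group that leads to the methyl ester.

What must happen to reach `COC(=O)C[C:2](=[S:1])[CH2:9][CH2:6][CH:8]=[CH2:7]`? S1-C7 breaks and C9-C6 forms. C2-S1 rises to a double bond while C9-C2 drops to a single bond. In the allyl part C7-C8 rises to a double bond and C8-C6 drops to a single bond. The reacting atoms S1, C2, C9, C6, C8 and C7 form a ring of six at the transition state, in a chair.

How stretched would that ring be? The forecaster reasoned that a bond from sulfur to carbon is long and weak. It expected this bond to be stretched a good way at the saddle point, and it expected the array as a whole to be less compact than with oxygen in the place of sulfur.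

How high would the climb be? The forecaster thought that the weak bond to sulfur should make the barrier smaller than that of an oxygen analogue. It judged that the ester-bearing methylene group on C2, not being conjugated with the reacting pi system, should have only a mild effect.

Where on the path would the saddle point lie? The forecaster argued that the double bond from carbon to sulfur in the product is weak, so the step should release only a small amount of energy. It therefore expected a transition state about midway between the two ends.

Now the optimised saddle point, beginning with the new carbon-carbon contact. The structure has C9-C6 measuring 2.15 Å at the transition state, against C9-C6 measuring 1.55 Å at the product end of the path. The blind forecast of 2.30 Å for C9-C6 at the transition state is 0.15 Å longer than the calculated value and counts as a hit.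

The sulfur-carbon bond comes next. It starts with S1-C7 measuring 1.87 Å at the reactant end of the path, and the saddle point has S1-C7 measuring 2.38 Å at the transition state. On this distance, the forecast of 2.45 Å for S1-C7 is 0.07 Å longer than the calculated value and counts as a hit.

What does the climb cost? For the energies, the level is ωB97M-V/def2-TZVP//B3LYP-D3(BJ)/def2-SVP in the gas phase and the energies are given in electronic energy, unless something else is named; a barrier is counted from the minimum at the reactant end of the path. The calculation gives a 24.0 kcal/mol barrier in electronic energy above the minimum at the reactant end of the path at ωB97M-V/def2-TZVP//B3LYP-D3(BJ)/def2-SVP in the gas phase. As to this height: the blind forecast of 26.0 kcal/mol for the barrier in electronic energy above the minimum at the reactant end of the path at ωB97M-V/def2-TZVP//B3LYP-D3(BJ)/def2-SVP in the gas phase lies 2.0 kcal/mol over the calculated value and counts as a hit. The step ends with a reaction energy of -3.6 kcal/mol in electronic energy between the minima at the two ends of the path at ωB97M-V/def2-TZVP//B3LYP-D3(BJ)/def2-SVP in the gas phase.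

How far have the two bonds come at the top? Here by bond order is meant the Wiberg bond order in the IAO basis, by charge the IAO charge, at B3LYP-D3(BJ)/def2-SVP. C9-C6 stands at 41% of its change in bond order at the transition state, and S1-C7 stands at 53% of its change in bond order. On average the two forming and breaking bonds stand at 47% of their change in bond order. The blind forecast that the transition state would be central holds: the saddle point is central.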